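Let us look at what stands on the board: `C[C:7]#[N+:2][N-:9][C:4](C)=[C:3](C)[CH3:5]>>C/[CH:7]=[N:2]/[N:9]=[C:4](/C)[C:3](C)=[CH2:5]`. On the left, C7 carries a methyl group and is triply bonded to N2, which bears the positive formal charge. N9, the neighbour of N2, bears the negative formal charge and is bonded to C4. C4 carries a methyl group and a double bond to C3, and C3 carries two methyl groups: an unlabelled one and the C5 methyl group, which holds H5. On the right, the former H5 sits on C7, so H5-C7 forms and H5-C5 breaks. C3-C5 rises to a double bond, C4-N9 rises to a double bond, C3-C4 drops to a single bond, and N2-C7 is drawn triple on the left and double on the right.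

The step drawn here, read from left to right, is a [1,6] shift of hydrogen from a methyl group, cis to the dipole on the far carbon of the vinyl group, to the nitrile carbon of an N-vinyl nitrile imine, giving an azine. This shift is one of two rival steps of this nitrile imine, and this calculation does not show it to beat the other, ring closure to a 4H-pyrazole.

The saddle point and the minima on both sides are optimised at B3LYP-D3(BJ)/def2-SVP, and each further level we take up is a single point on those geometries. How high is the climb for H5 on its way from C5 to C7? And how far does that number differ from level to level?

What follows is electronic energy at B3LYP-D3(BJ)/def2-SVP in the gas phase, with each barrier counted from the reactant at its lowest located minimum, wherever nothing else is named. The calculation gives a 23.7 kcal/mol barrier in electronic energy above the reactant at its lowest located minimum at B3LYP-D3(BJ)/def2-SVP in the gas phase. For the step as a whole we write down a -19.8 kcal/mol reaction energy in electronic energy between the reactant and the product, each at its lowest located minimum at B3LYP-D3(BJ)/def2-SVP in the gas phase.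

We now hold the functional and change the basis set, which brings us to B3LYP-D3(BJ)/def2-TZVP. Here we find a 24.1 kcal/mol barrier in electronic energy above the reactant at its lowest located minimum at B3LYP-D3(BJ)/def2-TZVP//B3LYP-D3(BJ)/def2-SVP in the gas phase. The step as a whole comes to a -21.7 kcal/mol reaction energy in electronic energy between the reactant and the product, each at its lowest located minimum at B3LYP-D3(BJ)/def2-TZVP//B3LYP-D3(BJ)/def2-SVP in the gas phase. Set against B3LYP-D3(BJ)/def2-SVP, B3LYP-D3(BJ)/def2-TZVP//B3LYP-D3(BJ)/def2-SVP moves the barrier, counted from the reactant at its lowest located minimum, by 0.4 kcal/mol: the two values count as about the same; both barriers are in electronic energy in the gas phase.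

Next we go back to the basis set we started from and change the functional, which brings us to PBE0-D3(BJ)/def2-SVP. Now we have a 22.7 kcal/mol barrier in electronic energy above the reactant at its lowest located minimum at PBE0-D3(BJ)/def2-SVP//B3LYP-D3(BJ)/def2-SVP in the gas phase. The step as a whole stands at a -18.9 kcal/mol reaction energy in electronic energy between the reactant and the product, each at its lowest located minimum at PBE0-D3(BJ)/def2-SVP//B3LYP-D3(BJ)/def2-SVP in the gas phase. Set against B3LYP-D3(BJ)/def2-SVP, PBE0-D3(BJ)/def2-SVP//B3LYP-D3(BJ)/def2-SVP moves the barrier, counted from the reactant at its lowest located minimum, by 1.0 kcal/mol: the two values count as about the same; both barriers are in electronic energy in the gas phase.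

Another functional with another basis set is M06-2X/6-31G(d). On our board this adds a 25.0 kcal/mol barrier in electronic energy above the reactant at its lowest located minimum at M06-2X/6-31G(d)//B3LYP-D3(BJ)/def2-SVP in the gas phase. Beside it we note a -24.5 kcal/mol reaction energy in electronic energy between the reactant and the product, each at its lowest located minimum at M06-2X/6-31G(d)//B3LYP-D3(BJ)/def2-SVP in the gas phase. Set against B3LYP-D3(BJ)/def2-SVP, M06-2X/6-31G(d)//B3LYP-D3(BJ)/def2-SVP raises the barrier, counted from the reactant at its lowest located minimum, by 1.3 kcal/mol; both barriers are in electronic energy in the gas phase.

Our final level is ωB97M-V/def2-TZVP. We find a 24.9 kcal/mol barrier in electronic energy above the reactant at its lowest located minimum at ωB97M-V/def2-TZVP//B3LYP-D3(BJ)/def2-SVP in the gas phase. For the step as a whole we note a -27.9 kcal/mol reaction energy in electronic energy between the reactant and the product, each at its lowest located minimum at ωB97M-V/def2-TZVP//B3LYP-D3(BJ)/def2-SVP in the gas phase. Set against B3LYP-D3(BJ)/def2-SVP, ωB97M-V/def2-TZVP//B3LYP-D3(BJ)/def2-SVP raises the barrier, counted from the reactant at its lowest located minimum, by 1.2 kcal/mol; both barriers are in electronic energy in the gas phase.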